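I start with what the forecaster could see. It had the structures, the bonds that change, the level and the medium. It had none of the calculated numbers. I take the same view of the drawn step: `C(=O)(c1cc([c:3](c(c1)C#N)[O-:2])C)N1CC=CC1.C[CH2:8][Br:4]>>N#Cc1[c:3]([O:2][CH2:8]C)c(C)cc(C(=O)N2CC=CC2)c1.[Br-:4]`.

The step is an SN2 attack on an alkyl halide by an aryloxide.

I read the drawing. The substrate carries its negative charge on O2, and O2 sits on the ring carbon C3. One neighbour of C3 bears a cyano group. The other neighbour bears a methyl group. The ring carbon opposite C3 bears an amide group. The bromoethane has Br4 on C8. O2-C8 forms and C8-Br4 breaks.

Now the forecaster's reasoning. The forecaster reasoned that the ring would spread the charge on O2. It reasoned that the cyano group and the amide carbonyl would drain that charge further. The forecaster judged O2 a weak nucleophile. Such a stabilised anion should give a barrier above that of a simple alkoxide. That barrier should also sit somewhat above the one for unsubstituted phenoxide. The methyl group on C8 should add a further penalty. From this the forecaster inferred one figure for the barrier. The forecaster reasoned that the delocalised oxygen would bind firmly only once bromide had largely gone. It guessed one length for C8-Br4 and one for O2-C8 at the saddle.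

I turn to the calculation.

Energies and coordinates were taken from the neural network potential OrbMol v2.

Gas-phase free energy (Grimme's treatment of low modes, at 298 K and 1 atm) is meant, counted from the two partners' complex, unless said otherwise.

How high is the climb? I get a 19.9 kcal/mol barrier. The blind guess of 19.0 kcal/mol for the barrier lay 0.9 kcal/mol too low. The barrier rests on one starting conformer.

Next, the geometry around C8. I find O2-C8-Br4 at 165° in the transition structure.

How far have the bonds changed? Wiberg bond orders and charges stem from GFN2-xTB. For the two drawn changes I read an O2-C8 bond order of 0.34 in the transition state and a C8-Br4 bond order of 0.48. The ring bond to oxygen gives a C3-O2 bond order of 1.35.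

What about charge between the two molecules? The substrate has given up charge at the saddle point, and the bromoethane has taken up charge at the saddle point.

Now the breaking bond. I begin with C8-Br4 measuring 1.97 Å at the path's start. Next to it I set C8-Br4 measuring 2.50 Å at the saddle. The guess of 2.38 Å for C8-Br4 lay 0.12 Å too short.

The new bond comes last. I read O2-C8 measuring 1.45 Å at the product end. Beside it stands O2-C8 measuring 2.01 Å in the transition state. The guess of 1.98 Å for O2-C8 lay 0.03 Å too short. The potential imitates ωB97M-V/def2-TZVPD.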